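Note to self, start with the groups at the reacting atoms as drawn: `C/[N:7]=[C:2](\C)[CH-:1][N+:3]#[C:6]c1cccc(F)c1>>C[n:7]1[c:2](C)[cH:1][n:3][c:6]1-c1cccc(F)c1`.

As drawn, from left to right, this step is a ring closure of a C-imidoyl nitrile ylide to an imidazole.

In the reactant, a methyl group sits on N7 and another methyl group sits on C2, and these two atoms are joined by a double bond. C1 carries one hydrogen and the formal negative charge, and it links C2 to N3. N3 bears the formal positive charge and is triply bonded to C6, whose other neighbour is a phenyl ring with fluorine meta to C6. The open chain runs N7, C2, C1, N3, C6, and C6 and N7 are its two ends. C6-N7 forms and closes a five-membered ring. C2-N7 drops to a single bond. C1-C2 rises to a double bond. C6-N3 is a triple bond in the reactant and a double bond in the product. The product shows no formal charges. Its N7 is bonded to three carbons: C2, C6 and the methyl carbon. Its N3 has C1 and C6 as neighbours and bears no substituent, and C6 stands between the two nitrogens.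

A solvent model enters by single points alone, on the geometries optimised in the gas phase; barriers are told in electronic energy, at B3LYP-D3(BJ)/def2-SVP; the zero of every barrier is the reactant at its lowest located minimum. This step has a barrier of 1.3 kcal/mol in the gas phase and one of 1.6 kcal/mol in a conductor-like polarizable continuum model of toluene: a change of +0.3 kcal/mol. Taking the 64 counted steps of the class together, the shifts centre on a median of +0.5 kcal/mol, with eight of ten inside +0.2 kcal/mol to +0.8 kcal/mol; this step is one of the counted; it lies within that span. Turning to a further step of this class, the barrier in the conductor-like model of toluene is estimated as the one in the gas phase plus 0.5 kcal/mol; the margin that goes with the estimate is 0.3 kcal/mol (so far does the span reach from its median); no error of a continuum model is in that margin, only the spread of the shift; the margin of this class is larger than half of its median shift (0.3 kcal/mol against 0.5 kcal/mol): in eight of ten counted steps the barrier shifts the same way, by +0.2 kcal/mol at one end and +0.8 kcal/mol at the other. Worked through for this step, 1.3 kcal/mol plus 0.5 kcal/mol equals 1.8 kcal/mol; the calculation in the conductor-like model of toluene gives 1.6 kcal/mol, so that 0.2 kcal/mol lies between the two, inside the margin; the barrier in the gas phase, left as it is, lies 0.3 kcal/mol from the value computed in the conductor-like model of toluene.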